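Which groups sit on or next to the reacting atoms in `COC[C:3]1=[CH:8][CH2:5][N:6]=[N:7][C@@H:2]1c1ccccc1>>COC/[C:3]([CH:8]=[CH2:5])=[CH:2]/c1ccccc1.[N:6]#[N:7]`? The ring of `COC[C:3]1=[CH:8][CH2:5][N:6]=[N:7][C@@H:2]1c1ccccc1` has six atoms, which run C2, C3, C8, C5, N6, N7 and back to C2. C2 carries one hydrogen and the phenyl group, and it is bonded to N7. Next to it stands C3, which carries the methoxymethyl group. One methylene carbon separates the oxygen of that group from C3. C8 carries one hydrogen, C5 carries two hydrogens, and neither has any other substituent. N6 and N7 carry no substituent at all.

Which ring bonds are multiple bonds as drawn? C8-C3 is the carbon-carbon double bond and N7-N6 is the nitrogen-nitrogen double bond. Every other bond of the ring is single. C2 and C5 are the only ring carbons bonded to nitrogen, one at each end of the N7-N6 unit.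

What leaves the ring? Two bonds break, C5-N6 and C2-N7, in the same step. N6 and N7 depart as dinitrogen, `N#N`, which carries neither carbon nor hydrogen.

What remains of the ring? The four carbons stay linked as an open chain, C5, C8, C3, C2, and this chain is the diene `[CH2:5]=[CH:8]/[C:3](=[CH:2]\c1ccccc1)COC`. C5-C8 rises to a double bond, and C5 becomes the methylene end of the diene. C3-C2 rises to a double bond as well, while C8-C3 drops to a single bond.

Where do the groups end up? The phenyl group stays on C2 and the methoxymethyl group stays on C3. No hydrogen changes its atom in this step. C2 is a stereocentre in the reactant and is none in the diene.

How high is the barrier to this loss of dinitrogen?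

Energies are electronic, at B3LYP-D3(BJ)/def2-SVP; the barrier is counted from the minimum at the reactant end of the path; each number in a solvent rests on single points at the gas-phase geometries and is set against the gas phase; 0.5 kcal/mol or less counts as about the same. The calculation finds a barrier of 9.2 kcal/mol in the gas phase for this step.

With the conductor-like model, acetonitrile raises the barrier by 2.5 kcal/mol; toluene raises it by 1.4 kcal/mol. With SMD, acetonitrile raises the barrier by 3.1 kcal/mol; toluene raises it by 1.5 kcal/mol. The two continuum models part most for acetonitrile: SMD gives a barrier 0.6 kcal/mol higher than the conductor-like model.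

Charges are IAO charges. The labelled atoms are C2, C3, C5, C8, N6 and N7, the ring atoms as drawn: C5-N6 and C2-N7 break, C5-C8 and C3-C2 rise to double bonds, C8-C3 drops to a single bond, and N7-N6 rises to a triple bond. Signs aside, the labelled atoms bear about as much charge at the transition state as at the reactant end of the path. In every 100 steps computed alike whose labelled atoms bear about as much charge, signs aside, at the transition state, acetonitrile in the conductor-like model lowers the barrier in 46, raises it in 18 and leaves it about the same in 36: this step belongs to the 18 with the higher barrier; in SMD acetonitrile raises this step's barrier.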